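What is the barrier of this step, and how far does the figure differ from one calculation to another?

Good question, and we can take it slowly. Start with the groups around the reacting atoms in the step as drawn: `CCOC(=O)[C:5]1=[CH:2][C@H:3](C)[N:7]=[N:8][CH2:1]1>>CCOC(=O)[C:5](/[CH:2]=[CH:3]\C)=[CH2:1].[N:7]#[N:8]`. The reactant is a six-membered ring of four carbons and two nitrogens. C3 carries a methyl group and one hydrogen, and it is a stereocentre. C1 is a methylene carbon with two hydrogens and no other group. C5 carries the ethyl ester, C2 carries one hydrogen, and these two atoms share the ring's carbon-carbon double bond. N7 and N8 share a double bond and carry no substituent: N7 is bonded to C3, and N8 is bonded to C1.

Now read across the arrow. Two bonds break, C3-N7 and C1-N8, and the two nitrogens leave the ring as a nitrogen molecule. C3 is bonded to C2 and C1 is bonded to C5, so each breaking bond stands one atom away from the ring double bond. The electrons have to be redrawn around the whole ring: C3-C2 rises to a double bond, C5-C1 rises to a double bond, and C2-C5 drops to a single bond. N8-N7 rises to a triple bond. Every one of the six ring atoms therefore has a changing bond in the same step. The organic product is an open chain with two carbon-carbon double bonds. Its C3-C2 double bond is drawn with C5 and the methyl group on the same side, and C3 is no stereocentre there.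

How high, then, is the saddle point between this ring and these products?

Energies are electronic, at B3LYP-D3(BJ)/def2-SVP; the barrier is counted from the minimum at the reactant end of the path; each number in a solvent rests on single points at the gas-phase geometries and is set against the gas phase; 0.5 kcal/mol or less counts as about the same. For the loss of the nitrogen molecule from this ring, the calculation gives a barrier of 11.7 kcal/mol in the gas phase. The ester group stays on C5 from one end of the step to the other. In the conductor-like model acetonitrile raises the barrier by 2.1 kcal/mol and toluene raises it by 1.2 kcal/mol. In SMD acetonitrile raises the barrier by 2.8 kcal/mol and toluene raises it by 1.5 kcal/mol. The two continuum models part most for acetonitrile: SMD gives a barrier 0.7 kcal/mol higher than the conductor-like model. Charges are IAO charges. The labelled atoms are the ring carbons C1, C2, C3 and C5 and the ring nitrogens N7 and N8: C3-N7 and C1-N8 break, C3-C2 and C5-C1 rise to double bonds, N8-N7 rises to a triple bond, and C2-C5 drops to a single bond. Signs aside, the labelled atoms bear about as much charge at the transition state as at the reactant end of the path. In every 100 steps computed alike whose labelled atoms bear about as much charge, signs aside, at the transition state, acetonitrile in the conductor-like model lowers the barrier in 51, raises it in 16 and leaves it about the same in 33: this step belongs to the 16 with the higher barrier; in SMD acetonitrile raises this step's barrier.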